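The question asks how far the barrier of a double hydrogen transfer from propane to a diaminoalkene depends on the kind of calculation, whether this step goes with its class, and what to allow for on a next step of the class. In `C[CH2:4][CH3:1].N/[CH:7]=[CH:8]/N>>C[CH:4]=[CH2:1].N[CH2:7][CH2:8]N`, C4, the central carbon of propane, bears a methyl group and two hydrogens, H4 among them; C1 beside it is a terminal carbon with three hydrogens, H1 among them. The partner is ethene with an amino group on each carbon: C7 and C8 each bear one nitrogen and one hydrogen, and the two amino groups stand trans across the double bond as drawn. All the molecules are neutral as drawn. A class means here the same pattern of bonds that form, break or change their order, between the same elements; its members are steps of two public data sets, computed anew.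

In the step, two carbon-hydrogen bonds of propane break, C4-H4 and C1-H1, and two carbon-hydrogen bonds form on the alkene, H4-C8 and H1-C7. H4 thus passes from C4 to C8, and H1 passes from C1 to C7. The amino groups stand on the carbons that receive a hydrogen, and the methyl group stands on a carbon that gives one up; none of these groups has a bond that changes. At the saddle point the reacting atoms C4, H4, C8, C7, H1 and C1 form a ring of six atoms. In the products, C4-C1 rises to a double bond, which makes propene, with one hydrogen and the methyl group on C4 and two hydrogens on C1. C8-C7 drops to a single bond, which makes the saturated diamine, with an amino group and two hydrogens on each of C7 and C8.

The geometries come from B3LYP-D3(BJ)/def2-SVP; the barriers, electronic energies in the gas phase, count from the separated molecules. The barrier of this step: 56.2 kcal/mol at M06-2X/def2-TZVP; 56.5 kcal/mol at ωB97M-V/def2-TZVP; the move, +0.3 kcal/mol. In its class, 71 steps computed alike, the same change comes to +0.4 kcal/mol in the median and to between -0.2 kcal/mol and +1.1 kcal/mol in eight of ten: this step lies inside that span. A small median move, +0.4 kcal/mol: what counts on a next step of this class computed alike is the allowance, 0.7 kcal/mol around the barrier at M06-2X/def2-TZVP with the median added: it held in eight of ten or more of these steps. For this step the sum is 56.6 kcal/mol and the barrier at ωB97M-V/def2-TZVP 56.5 kcal/mol: 0.1 kcal/mol apart, within the allowance; with nothing added the two barriers lie 0.3 kcal/mol apart; this step is itself among the 71 steps counted.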